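Student: When somebody quotes the barrier of this cycloaddition, which number do they mean?

Tutor: Look at the drawn structures to begin with. The diene `[CH2:7]=[CH:3][CH:5]=[CH2:1]` carries only hydrogens along C7, C3, C5 and C1. The other partner, `[CH2:2]=[C:8](Br)C=O`, has a bromine and an aldehyde group on C8, while C2 is a plain methylene end. C7-C2 forms and C1-C8 forms, so a cyclohexene ring closes, with bromine and aldehyde on the same ring carbon. At the transition state the reacting atoms form a ring of six atoms, in the endo shape, with the aldehyde carbonyl group s-cis to the C2-C8 double bond.

The forecaster reasoned that the aldehyde group pulls electron density out of the alkene and that the bromine adds to this pull. It reasoned that the barrier should therefore lie below that of the parent reaction of the diene with ethylene. Against this, the forecaster expected a cost from two substituents on C8 and from bringing the diene into its s-cis form. For the reaction energy, the forecaster reasoned that trading two pi bonds for two sigma bonds should release much energy, and that the lost conjugation of the carbonyl group and the new quaternary carbon should take a part of it back.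

Now a convention is needed: barriers are counted from the separated molecules; unless something else is named they are given in electronic energy, in the gas phase, at ωB97M-V/def2-TZVP//B3LYP-D3(BJ)/def2-SVP. For this saddle point the calculation finds a 15.6 kcal/mol barrier in electronic energy above the separated molecules at ωB97M-V/def2-TZVP//B3LYP-D3(BJ)/def2-SVP in the gas phase. The blind forecast of 17.0 kcal/mol for the barrier in electronic energy above the separated molecules at ωB97M-V/def2-TZVP//B3LYP-D3(BJ)/def2-SVP in the gas phase was 1.4 kcal/mol too high, which counts as a hit. On the energy of the whole step, the blind forecast of -38.0 kcal/mol for the reaction energy in electronic energy between the separate, relaxed molecules of the two sides at ωB97M-V/def2-TZVP//B3LYP-D3(BJ)/def2-SVP in the gas phase was 11.2 kcal/mol too high.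

The starting point of the count comes next. The two partners can form a complex, and from there the climb comes out as a 16.7 kcal/mol barrier in electronic energy above the complex of the two partners at ωB97M-V/def2-TZVP//B3LYP-D3(BJ)/def2-SVP in the gas phase. At the geometry's own level, counted from the complex of the two partners the barrier in electronic energy at B3LYP-D3(BJ)/def2-SVP in the gas phase is 2.9 kcal/mol higher than counted from the separated molecules. The depth of the complex is no sharp number here: in a double-zeta basis close partners borrow each other's basis functions, and that lowers both the complex and the transition state by a few kcal/mol against the separated molecules.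

Then the level of theory, on unchanged geometries: the barrier in electronic energy above the separated molecules in the gas phase, always with the saddle point and the minima on both sides as optimised at B3LYP-D3(BJ)/def2-SVP, comes to 8.1 kcal/mol at B3LYP-D3(BJ)/def2-SVP, 6.2 kcal/mol at PBE0-D3(BJ)/def2-SVP, 15.6 kcal/mol at ωB97X-D/def2-TZVP and 15.6 kcal/mol at ωB97M-V/def2-TZVP. As shifts, set against B3LYP-D3(BJ)/def2-SVP, PBE0-D3(BJ)/def2-SVP//B3LYP-D3(BJ)/def2-SVP lowers the barrier, counted from the separated molecules, by 1.9 kcal/mol, both in electronic energy in the gas phase. Likewise, set against B3LYP-D3(BJ)/def2-SVP, ωB97X-D/def2-TZVP//B3LYP-D3(BJ)/def2-SVP raises the barrier, counted from the separated molecules, by 7.6 kcal/mol, both in electronic energy in the gas phase.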